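`C[CH:7]=[N+:5]=[N-:1].COC(=O)C[C:8]#[CH:4]>>COC(=O)C[C:8]1=[CH:4][N:1]=[N:5][C@@H:7]1C`

`[CH2:7]=[N+:5]=[N-:1].COC(=O)C[C:8]#[CH:4]>>COC(=O)C[C:8]1=[CH:4][N:1]=[N:5][CH2:7]1`

The two reactions drawn here belong to one class: read from left to right, each is a 1,3-dipolar cycloaddition of a diazo compound to an alkyne.

The one change between the two structures stands on C7, the diazo carbon: the methyl member carries a methyl group there, where the hydrogen member carries a hydrogen. The methyl member starts from diazoethane, the hydrogen member from diazomethane. The changed group sits directly on a reacting atom, a carbon of a new bond. In each diazo compound C7 is double-bonded to the central nitrogen N5, which bears the positive formal charge, and N5 is double-bonded to the terminal nitrogen N1, which bears the negative one. The partner is the same alkyne in the two reactions: its terminal carbon C4 carries a hydrogen, and its internal carbon C8 carries a methylene group linked to a methyl ester. Two bonds form, C7-C8 and N1-C4, and no bond breaks. C7-N5 drops to a single bond, and C8-C4 drops from a triple to a double bond. Each product is a five-membered ring of C7, C8, C4, N1 and N5, drawn with a double bond between N1 and N5. In the hydrogen member's product C7 is a methylene carbon; in the methyl member's it is a stereocentre bearing the methyl group and a hydrogen, drawn as one enantiomer.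

Every barrier below is an electronic energy at B3LYP-D3(BJ)/def2-SVP; either member's barrier starts from the separated molecules; no lower barrier is named where the two lie within 1.0 kcal/mol; one set of geometries, from the gas phase, serves both media.

The methyl member's barrier stands at 9.4 kcal/mol and the hydrogen member's at 12.1 kcal/mol in the gas phase: the two lie 2.7 kcal/mol apart, and the methyl member has the lower barrier.

In a conductor-like polarizable continuum model of toluene, the methyl member has a barrier of 11.2 kcal/mol and the hydrogen member one of 13.8 kcal/mol: the two lie 2.6 kcal/mol apart, and the methyl member has the lower barrier.

With the change of medium the methyl member's barrier moves by +1.8 kcal/mol and the hydrogen member's by +1.7 kcal/mol; the hydrogen member's barrier less the methyl member's makes a gap of +2.7 kcal/mol before the change and of +2.6 kcal/mol after, a move of 0.1 kcal/mol.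

For the 406 pairs counted in this class, which 379 reactions make up, a single barrier moves by a median of 0.9 kcal/mol, the gap of a pair by a median of 0.3 kcal/mol, signs left aside; eight of ten gaps stay within 0.7 kcal/mol; counted over the 281 pairs whose gap is called in the gas phase: the same order in the conductor-like model of toluene in 261, the other order in none, too close to call in 20; this pair is among those counted.

As for a further pair of this class, the gap in the conductor-like model of toluene is usually found within 0.7 kcal/mol of the gap in the gas phase; the barriers themselves move at least twice as far: 0.9 kcal/mol in the median against 0.3 kcal/mol; these numbers leave aside how near the continuum model comes to the truth.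

This pair's gap moves by 0.1 kcal/mol, within the allowance of 0.7 kcal/mol; and the order stands: the lower barrier is the methyl member's in the gas phase and in the conductor-like model of toluene.

How often such an estimate holds was counted on some computed cases of the class; for further cases it may hold less often.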